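`C=C/[CH:2]=[N+:1](/C)[CH2-:8].CS[C:4]#[CH:5]>>C=C[C@@H:2]1[N:1](C)[CH2:8][CH:5]=[C:4]1SC` and `C=C/[CH:2]=[N+:1](/C)[CH2-:8].CO[C:4]#[CH:5]>>C=C[C@@H:2]1[N:1](C)[CH2:8][CH:5]=[C:4]1OC`

One class holds both reactions shown: taken from left to right as drawn, either one is a 1,3-dipolar cycloaddition of an azomethine ylide to an alkyne.

Same in both: the ylide on the left-hand side, `C=C/[CH:2]=[N+:1](/C)[CH2-:8]`. N1 carries a methyl group and a formal positive charge, C8 is a methylene end with a formal negative charge, and C2, double-bonded to N1, carries a vinyl group. The second molecule on the left-hand side is a terminal alkyne, with C4 triple-bonded to C5 and a hydrogen on C5. In the methylthio member that alkyne is `CS[C:4]#[CH:5]`, in the methoxy member `CO[C:4]#[CH:5]`. The right-hand side is one molecule each: `C=C[C@@H:2]1[N:1](C)[CH2:8][CH:5]=[C:4]1SC` for the methylthio member, `C=C[C@@H:2]1[N:1](C)[CH2:8][CH:5]=[C:4]1OC` for the methoxy member, each with a five-membered ring of N1, C2, C4, C5 and C8. Two bonds are new there, the same two in both members: C2-C4 forms and C8-C5 forms. No link between two atoms is gone outright, but C2-N1 drops to a single bond, C4-C5 is a double bond on the right-hand side, and the formal charges on N1 and C8 are gone. The one changed group: the methylthio member has a methylthio group, bonded through sulfur, and the methoxy member a methoxy group, bonded through oxygen. On both sides of each reaction this group stands directly on C4, an atom whose bonds change.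

The four numbers rest on the structures optimised in the gas phase; either member's reaction energy is a difference between the separate, relaxed molecules of the two sides: right-hand side less left-hand side; reaction energies are ranked with their signs, the more negative being the lower, and not ranked at 1.0 kcal/mol or less apart; what is compared throughout is the electronic reaction energy at B3LYP-D3(BJ)/def2-SVP. In the gas phase the methylthio member shows a reaction energy of -80.3 kcal/mol, the methoxy member one of -87.3 kcal/mol: a difference of 7.0 kcal/mol, and the methoxy member lies lower. The reaction energies in a conductor-like polarizable continuum model of acetonitrile are -76.4 kcal/mol (the methylthio member) and -82.6 kcal/mol (the methoxy member), so that the methoxy member lies 6.2 kcal/mol lower. Run the methoxy member's reaction forwards and the methylthio member's backwards, on paper: the energy of that exchange is the methoxy member's reaction energy less the methylthio member's. The shifts from the gas phase to the conductor-like model of acetonitrile are +3.9 kcal/mol (the methylthio member) and +4.7 kcal/mol (the methoxy member); the difference reads -7.0 kcal/mol in the gas phase and -6.2 kcal/mol in the conductor-like model of acetonitrile and so changes by 0.8 kcal/mol. The count for this class covers 545 pairs built from 374 reactions: the median sizes are 4.2 kcal/mol for the shift of a reaction energy and 0.8 kcal/mol for the change of a difference; in eight pairs out of ten the change stays at 1.5 kcal/mol or less; 468 pairs can be ranked in the gas phase, and in the conductor-like model of acetonitrile the ranking is unchanged in 444, reversed in none and lost, as too close, in 24; that count includes this pair. For a pair of the class that was not counted, take the difference as it stands in the gas phase and use that value in the conductor-like model of acetonitrile: eight pairs out of ten stay within 1.5 kcal/mol; the lower member stays the lower in 444 of 468 pairs that can be ranked; one reaction energy alone shifts by 4.2 kcal/mol in the median, at least double the 0.8 kcal/mol of a difference; the 1.5 kcal/mol reflects how the differences scatter, not how accurate the continuum model is. This pair's own difference changes by 0.8 kcal/mol between the two settings, within the rule's 1.5 kcal/mol; the methoxy member stays the lower member, in the gas phase and in the conductor-like model of acetonitrile.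

How often such an estimate holds was counted on some computed cases of the class; for further cases it may hold less often.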